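`C[C@@H:6]1OC(=O)[NH:5][CH2:4]1`

Which bonds have to be made and broken between C6, C4 and H4 in `C[C@@H:6]1OC(=O)[NH:5][CH2:4]1>>C[CH2:6]OC(=O)[NH+:5]=[CH-:4]`, and what barrier does this step have?

In this step, as in every member of its class, a carbon-hydrogen bond forms, a carbon-carbon bond breaks, a carbon-hydrogen bond breaks and a carbon-nitrogen single bond becomes a double bond; the members are steps that start from one molecule, all from two public data sets and recomputed here. For the class it counts which bonds change and which of them share an atom, nothing else in the molecule; no member has more than 10 non-hydrogen atoms.

C6-H4 forms, while C4-H4 and C6-C4 break. The reactant is a cyclic carbamate: a five-membered ring runs from C6 through the ring oxygen, the carbonyl carbon and N5 to C4 and back to C6. C6 is a stereocentre and bears a methyl group, one hydrogen and the ring oxygen. N5 bears one hydrogen and stands between the carbonyl carbon and C4. C4 bears two hydrogens, one of them H4.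

In the step the ring opens at C6-C4, and H4 passes from C4 to C6. C4-N5 rises to a double bond. At the saddle point three of the four named atoms form a ring and the fourth lies outside it. The product is an open chain: C6 now carries two hydrogens beside its methyl group, as part of an ethyl group on the oxygen. N5 has a formal positive charge, and C4, joined to N5 and one hydrogen, has a formal negative charge.

Counted from the minimum at the reactant end of the path: electronic energies, gas phase, geometries from B3LYP-D3(BJ)/def2-SVP throughout. From B3LYP/def2-SVP to B3LYP-D3(BJ)/def2-SVP this step's barrier goes from 90.5 kcal/mol to 90.4 kcal/mol: by -0.1 kcal/mol. Eight of ten of the 94 steps of its class computed alike show a move between -0.5 kcal/mol and +0.4 kcal/mol, with a median of 0.0 kcal/mol: this step lies inside that span. The class's median move is small, 0.0 kcal/mol, so it is the allowance that counts; for a next step of this class computed alike, add the class's median to its barrier at B3LYP/def2-SVP and allow 0.5 kcal/mol either way for the barrier at B3LYP-D3(BJ)/def2-SVP: the sum lay that near in eight of ten or more of the steps counted. Taken as it is, this step's barrier at B3LYP/def2-SVP misses the one at B3LYP-D3(BJ)/def2-SVP by 0.1 kcal/mol; once the median is added the distance is 0.1 kcal/mol (the sum: 90.5 kcal/mol): within the allowance. This step belongs to the 94 steps counted.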